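Where is the ring of atoms in which the bonds change? The structures locate it: `C[C:2]1=[CH:9]CC[CH:6]=[CH:7]1.NC(=O)[CH:1]=[CH2:5]>>C[C:2]1=[CH:7][C@@H:6]2CC[C@H:9]1[C@H:1](C(N)=O)[CH2:5]2`.

As drawn, from left to right, this step is a Diels-Alder reaction.

C9, C2, C7 and C6 make up the conjugated stretch of the ring in the first molecule, with a methyl group on C2. C1 and C5 are the two doubly bonded carbons of the second molecule, and C1 carries the carbamoyl group. C9-C1 and C6-C5 are the two new bonds. C1-C5, C9-C2 and C7-C6 each drop to a single bond, and C2-C7 rises to a double bond. At the saddle point these reacting atoms form a ring of six atoms, and its shape is endo, with the amide carbonyl group s-cis to the reacting C1-C5 double bond.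

A careful reader now has to ask where that saddle point came from. It was optimised, like the minima on both sides, at B3LYP-D3(BJ)/def2-SVP, and every other level here is a single point on those geometries. How high is the barrier at each level? How large is the reaction energy at each? And by how much does each single point shift the barrier? Before any number, its terms need stating: unless something else is named, an energy here is an electronic energy at B3LYP-D3(BJ)/def2-SVP in the gas phase and a barrier is counted from the separated molecules.

The geometry's own level comes first, with a barrier of 9.9 kcal/mol in electronic energy above the separated molecules at B3LYP-D3(BJ)/def2-SVP in the gas phase. The first single point brings a barrier of 16.6 kcal/mol in electronic energy above the separated molecules at M06-2X/def2-TZVP//B3LYP-D3(BJ)/def2-SVP in the gas phase. The second yields a barrier of 12.1 kcal/mol in electronic energy above the separated molecules at PBE0-D3(BJ)/def2-TZVP//B3LYP-D3(BJ)/def2-SVP in the gas phase. The third gives a barrier of 19.1 kcal/mol in electronic energy above the separated molecules at ωB97X-D/def2-TZVP//B3LYP-D3(BJ)/def2-SVP in the gas phase.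

What about the two ends of the path? Taking the levels in the same order, the calculation starts with a reaction energy of -38.8 kcal/mol in electronic energy between the separate, relaxed molecules of the two sides at B3LYP-D3(BJ)/def2-SVP in the gas phase. Next comes a reaction energy of -37.0 kcal/mol in electronic energy between the separate, relaxed molecules of the two sides at M06-2X/def2-TZVP//B3LYP-D3(BJ)/def2-SVP in the gas phase. The third entry is a reaction energy of -42.1 kcal/mol in electronic energy between the separate, relaxed molecules of the two sides at PBE0-D3(BJ)/def2-TZVP//B3LYP-D3(BJ)/def2-SVP in the gas phase. The series closes with a reaction energy of -38.2 kcal/mol in electronic energy between the separate, relaxed molecules of the two sides at ωB97X-D/def2-TZVP//B3LYP-D3(BJ)/def2-SVP in the gas phase.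

One question remains: what separates each single-point barrier from the one at the geometry's own level? Taking the first single point, in electronic energy in the gas phase, the change from B3LYP-D3(BJ)/def2-SVP to M06-2X/def2-TZVP//B3LYP-D3(BJ)/def2-SVP raises the barrier, counted from the separated molecules, by 6.7 kcal/mol. For the second, in electronic energy in the gas phase, the change from B3LYP-D3(BJ)/def2-SVP to PBE0-D3(BJ)/def2-TZVP//B3LYP-D3(BJ)/def2-SVP raises the barrier, counted from the separated molecules, by 2.2 kcal/mol. For the third, in electronic energy in the gas phase, the change from B3LYP-D3(BJ)/def2-SVP to ωB97X-D/def2-TZVP//B3LYP-D3(BJ)/def2-SVP raises the barrier, counted from the separated molecules, by 9.2 kcal/mol.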